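`O=C1CC[N+:4](=[CH2:3])[N-:6]1.O=C[CH:9]=[CH2:7]>>O=C[C@@H:9]1[N:6]2C(=O)CC[N:4]2[CH2:3][CH2:7]1`

`O=C1CC[N+:4](=[CH2:3])[N-:6]1.C[CH:9]=[CH2:7]>>C[C@@H:9]1[N:6]2C(=O)CC[N:4]2[CH2:3][CH2:7]1`

The two reactions shown share their class: either one, taken from left to right as drawn, is a 1,3-dipolar cycloaddition of an azomethine imine to an alkene.

One group is changed between the two structures: the formyl member has a formyl group on C9, and the methyl member has a methyl group there. The left-hand side of each reaction holds two molecules. One of them is common to both members: a five-membered ring with two adjacent nitrogens and a carbonyl group, plus a methylene end outside the ring. In that molecule N4 bears the formal positive charge and the double bond to C3, while N6 bears the formal negative charge. The other molecule is an alkene, with its double bond between the terminal carbon C7 and C9. The right-hand side of each reaction holds one molecule, two five-membered rings sharing a nitrogen-nitrogen bond. Two bonds are new there: C3-C7 forms and N6-C9 forms. C3-N4 drops to a single bond, C7-C9 drops to a single bond, and both formal charges are gone. The new ring runs through N4, C3, C7, C9 and N6. The changed group stands directly on C9 on both sides, which puts it on an atom whose bonds change: an alkene carbon on the left, a ring carbon bonded to N6 on the right.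

Structures are not part of the comparison: reactants and products are the gas-phase ones in both media; either member's reaction energy is a difference between the separate, relaxed molecules of the two sides: right-hand side less left-hand side; what is compared throughout is the electronic reaction energy at B3LYP-D3(BJ)/def2-SVP; lower means more negative or less positive, and a lower member is named only where the two differ by more than 1.0 kcal/mol.

In the gas phase the formyl member shows a reaction energy of -40.1 kcal/mol, the methyl member one of -44.6 kcal/mol; the difference comes to 4.5 kcal/mol, and the lower value belongs to the methyl member.

The reaction energies in a conductor-like polarizable continuum model of toluene are -35.8 kcal/mol (the formyl member) and -41.2 kcal/mol (the methyl member); the two differ by 5.4 kcal/mol, with the methyl member the lower.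

Run the methyl member's reaction forwards and the formyl member's backwards, on paper: the energy of that exchange is the methyl member's reaction energy less the formyl member's.

On going from the gas phase to the conductor-like model of toluene the reaction energy of the formyl member shifts by +4.3 kcal/mol, the one of the methyl member by +3.4 kcal/mol; the difference was -4.5 kcal/mol and becomes -5.4 kcal/mol: a change of 0.9 kcal/mol.

From 303 reactions of this class 288 pairs were formed and counted: by size, reaction energies shift by 2.9 kcal/mol in the median and differences change by 0.4 kcal/mol; eight in ten differences change by no more than 0.8 kcal/mol; a lower member can be named in the gas phase in 200 pairs: in the conductor-like model of toluene the same member is lower in 184, the other in none, and the call is too close in 16; this pair is one of the pairs counted for the class.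

In the case of one more pair from this class, the difference in the conductor-like model of toluene can be put equal to the one in the gas phase, a rule that is off by 0.8 kcal/mol or less eight times out of ten; in 184 of the 200 ranked pairs the lower member stays the same; for a single reaction energy the median shift is 2.9 kcal/mol: at least twice a difference's 0.4 kcal/mol; the accuracy of the continuum model is not what these counts test.

This pair: a change of 0.9 kcal/mol in the difference, outside the 0.8 kcal/mol that covers eight pairs in ten; the methyl member stays the lower member, in the gas phase and in the conductor-like model of toluene.

How often such an estimate holds was counted on some computed cases of the class; for further cases it may hold less often.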